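`OC[CH2:5][C:4]#[C:3][CH3:7]`

Both reactions share one skeleton. A methyl group, whose carbon is C7, sits on one end of the triple bond C3-C4, and a saturated carbon, C5, sits on the other end. In both, C7 gives up H7, C5 gives up H5, and the two hydrogens are bonded to each other in the product. The reacting atoms form a ring of six atoms at the transition state.

What is changed? Only the group on C5. The hydroxymethyl member is `OC[CH2:5][C:4]#[C:3][CH3:7]`. The aziridin-1-yl member is `C1CN1[CH2:5][C:4]#[C:3][CH3:7]`, and here the ring nitrogen is bonded directly to C5. The varied group stands on an atom that loses a bond, C5-H5.

What is open? How high is each barrier? Does the bond at the substituted carbon, C5-H5, differ from its partner C7-H7 at the saddle point? Where does the step end in energy?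

An energy needs its convention: the level is ωB97X-D3/def2-TZVP in the gas phase and the energies are given in electronic energy, unless something else is named; a barrier is counted from the reactant as the data set optimised it. The energies at ωB97X-D3/def2-TZVP are those of the data set of Grambow, Pattanaik and Green; the set checked for each saddle point that the motion of the imaginary mode fits the bonds that change and reports no path followed down from any of them; bond orders, charges and any energy named at B3LYP-D3(BJ)/def2-SVP are ours, on the data set's geometries.

What does the exchange of groups do to the barrier? In the calculation, from the hydroxymethyl member to the aziridin-1-yl member the barrier in electronic energy at ωB97X-D3/def2-TZVP in the gas phase (above the reactant as the data set optimised it) goes down by 4.9 kcal/mol, from 92.4 kcal/mol to 87.5 kcal/mol.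

Now the transition states. A word on the measure: by bond order is meant the Wiberg bond order in the IAO basis, at B3LYP-D3(BJ)/def2-SVP on the data set's geometries.

The group stands on C5. The bond to ask about is C5-H5, set against C7-H7. For the two breaking bonds the bond orders say that at the transition state of the hydroxymethyl member, C7-H7 and C5-H5 are about equally far along. With nitrogen on C5, C7-H7 and C5-H5 are about equally far along at the transition state of the aziridin-1-yl member.

How do the two saddle points compare bond by bond, H7-H5 included? Side by side, the two members are about the same in the mean share of their change in bond order that the three forming and breaking bonds have made, the share of its change in bond order that H7-H5 has made, the share of its change in bond order that C7-H7 has made, the share of its change in bond order that C5-H5 has made and the synchronicity, all at the transition state.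

Where does each saddle point stand between its two sides? By the computed bond orders, the transition state is late in both members.

What remains is the product side, where the chain of three double bonds and the hydrogen molecule were optimised in one structure. The first step comes to a reaction energy of 49.5 kcal/mol in electronic energy at ωB97X-D3/def2-TZVP in the gas phase (between the two sides as the data set optimised them) for the hydroxymethyl member. The second comes to a reaction energy of 42.9 kcal/mol in electronic energy at ωB97X-D3/def2-TZVP in the gas phase (between the two sides as the data set optimised them) for the aziridin-1-yl member. Set against each other, the reaction energy in electronic energy at ωB97X-D3/def2-TZVP in the gas phase (between the two sides as the data set optimised them) for the hydroxymethyl member, 49.5 kcal/mol, is higher than that for the aziridin-1-yl member, 42.9 kcal/mol.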